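The bonds that have to be made and broken carry their atom labels in the reaction `C1CO[B:6]([CH2:4][CH:3]=[CH2:9])O1.FC(F)C[CH:2]=[O:8]>>FC(F)C[C@@H:2]([CH2:9][CH:3]=[CH2:4])[O:8][B:6]1OCCO1`. The step drawn here, read from left to right, is an allylboration of an aldehyde. In the boron compound, B6 stands in a five-membered ring with two oxygen atoms and two methylene carbons, and its third bond goes to an allyl chain. That chain runs from C4, a methylene carbon bonded to boron, through C3, which bears one hydrogen, to C9, a terminal methylene carbon, with a double bond between C3 and C9. In the aldehyde, C2 bears one hydrogen, a double bond to O8, and a methylene group that carries a difluoromethyl group. Two bonds form: C9-C2 joins the terminal carbon of the allyl chain to the aldehyde carbon, and B6-O8 joins boron to the aldehyde oxygen. One bond breaks: C4-B6 is lost. Three further bonds change as drawn: C9-C3 drops to a single bond, C3-C4 rises to a double bond, and O8-C2 drops to a single bond. The two fluorine atoms and the two ring oxygens on B6 carry none of these changes. At the saddle point, the reacting atoms C2, C9, C3, C4, B6 and O8 form a ring of six atoms with a boat shape. In the product, a borate ester, B6 bears three oxygen atoms, O8 among them, and C2 is a stereocentre, drawn with one configuration, that bears hydrogen, O8, the new allyl chain through C9, and the methylene group of the difluorinated chain. Barriers from the separated molecules, in electronic energy, in the gas phase, on geometries optimised at B3LYP-D3(BJ)/def2-SVP. Between B3LYP-D3(BJ)/def2-SVP and ωB97M-V/def2-TZVP this step's barrier moves by +6.3 kcal/mol: from 5.5 kcal/mol to 11.8 kcal/mol. For that change the class's median is +7.0 kcal/mol over 70 steps computed alike; eight of ten lie between +5.5 kcal/mol and +8.9 kcal/mol; this step lies inside that span. Add the class's median to a barrier at B3LYP-D3(BJ)/def2-SVP: in eight of ten or more of these steps the sum lay within 1.9 kcal/mol of the barrier at ωB97M-V/def2-TZVP; on a next step of the class allow for as much. This step's own sum, 12.5 kcal/mol, misses its barrier at ωB97M-V/def2-TZVP by 0.7 kcal/mol: within the allowance; with nothing added the two barriers lie 6.3 kcal/mol apart; this step is one of the 70 steps counted.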